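The bonds to be made in `C/[CH:8]=[N+:1](/C)[O-:2].C/[CH:5]=[CH:3]/C(F)(F)F>>C[C@@H:8]1[N:1](C)[O:2][C@H:5](C)[C@H:3]1C(F)(F)F` are C8-C3 and O2-C5. Neither partner has a bond cut outright: C8-N1 drops to a single bond, and C3-C5 drops to a single bond. N1 carries a formal positive charge and O2 a formal negative charge on the left side, and both atoms are neutral in the product. The step drawn here, read from left to right, is a 1,3-dipolar cycloaddition of a nitrone to an alkene. C8 and N1 each bear a methyl group. On the other partner, C5 bears a methyl group and C3 bears the trifluoromethyl group. C8 joins C3 and O2 joins C5, so the product holds a five-membered ring of C8, N1, O2, C5 and C3.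

The saddle point and the minima on both sides were optimised at B3LYP-D3(BJ)/def2-SVP. At the saddle point the reacting atoms form a ring of five atoms, and the arrangement is exo. Every other level named here is a single point on those geometries. How high is the barrier, how far does its value differ from level to level, and what reaction energy does each level give? Unless something else is named, barriers are counted from the separated molecules and given in electronic energy, in the gas phase, at B3LYP-D3(BJ)/def2-SVP. On that footing the calculation gives a 4.8 kcal/mol barrier in electronic energy above the separated molecules at B3LYP-D3(BJ)/def2-SVP in the gas phase.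

Single points on the same geometries then speak for the other levels. The first gives an 11.9 kcal/mol barrier in electronic energy above the separated molecules at B3LYP-D3(BJ)/def2-TZVP//B3LYP-D3(BJ)/def2-SVP in the gas phase. The second comes to a 10.1 kcal/mol barrier in electronic energy above the separated molecules at PBE0-D3(BJ)/def2-TZVP//B3LYP-D3(BJ)/def2-SVP in the gas phase. The third stands at a 10.9 kcal/mol barrier in electronic energy above the separated molecules at ωB97M-V/def2-TZVP//B3LYP-D3(BJ)/def2-SVP in the gas phase.

Now the reaction energies, with the levels in the same order. The geometry's own level gives a reaction energy of -32.7 kcal/mol in electronic energy between the separate, relaxed molecules of the two sides at B3LYP-D3(BJ)/def2-SVP in the gas phase. The first single point yields a reaction energy of -23.9 kcal/mol in electronic energy between the separate, relaxed molecules of the two sides at B3LYP-D3(BJ)/def2-TZVP//B3LYP-D3(BJ)/def2-SVP in the gas phase. The second comes to a reaction energy of -32.8 kcal/mol in electronic energy between the separate, relaxed molecules of the two sides at PBE0-D3(BJ)/def2-TZVP//B3LYP-D3(BJ)/def2-SVP in the gas phase. The third stands at a reaction energy of -35.7 kcal/mol in electronic energy between the separate, relaxed molecules of the two sides at ωB97M-V/def2-TZVP//B3LYP-D3(BJ)/def2-SVP in the gas phase.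

How far does each single-point barrier stand from the value at the geometry's own level? In electronic energy in the gas phase, the change from B3LYP-D3(BJ)/def2-SVP to B3LYP-D3(BJ)/def2-TZVP//B3LYP-D3(BJ)/def2-SVP raises the barrier, counted from the separated molecules, by 7.1 kcal/mol. For the second single point, in electronic energy in the gas phase, the change from B3LYP-D3(BJ)/def2-SVP to PBE0-D3(BJ)/def2-TZVP//B3LYP-D3(BJ)/def2-SVP raises the barrier, counted from the separated molecules, by 5.3 kcal/mol. For the third, in electronic energy in the gas phase, the change from B3LYP-D3(BJ)/def2-SVP to ωB97M-V/def2-TZVP//B3LYP-D3(BJ)/def2-SVP raises the barrier, counted from the separated molecules, by 6.1 kcal/mol. Endo and exo go by the alkene's methyl group here, and not by its trifluoromethyl group.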